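`C[C:7]#[N+:9][CH2-:3].C1COC([C:2]#[N:8])O1>>C[C:7]1=[N:9][CH2:3][N:8]=[C:2]1C1OCCO1`

`C[C:7]#[N+:9][CH2-:3].COC[C:2]#[N:8]>>COC[C:2]1=[N:8][CH2:3][N:9]=[C:7]1C`

One class holds both reactions shown: taken from left to right as drawn, either one is a 1,3-dipolar cycloaddition of a nitrile ylide to a cyano group.

The one change between the two reactions is the group on C2: a 1,3-dioxolan-2-yl group in the 1,3-dioxolan-2-yl member, a methoxymethyl group in the methoxymethyl member. On the left-hand side of each stand two molecules. One is the nitrile ylide, in which C7 bears a methyl group and a triple bond to N9, N9 carries the positive formal charge, and the methylene carbon C3, bonded to N9, carries the negative one. The other is the cyano compound, with its triple bond between C2 and N8. On the right-hand side stands one molecule, a neutral five-membered ring of the atoms C7, N9, C3, N8 and C2. This ring has two bonds that the left-hand side lacks: C7-C2 forms and C3-N8 forms. C2-N8 is a double bond there, and so is the link between C7 and N9, so both triple bonds are gone, and with them the formal charges. The changed group is bonded directly to C2 on both sides, on an atom whose bonds change. Within the group, the attached carbon of the 1,3-dioxolan-2-yl member bears two oxygen atoms of a second five-membered ring, and that of the methoxymethyl member one oxygen atom, which bears a methyl group.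

Both reaction energies are defined alike: the difference between the separate, relaxed molecules of the two sides, with the left-hand side subtracted; which member has the lower, that is the more negative, reaction energy is said only for differences above 1.0 kcal/mol; the structures of reactants and products were optimised once, in the gas phase, and both media use them; what is compared throughout is the electronic reaction energy at B3LYP-D3(BJ)/def2-SVP.

In the gas phase, -67.9 kcal/mol is computed as the reaction energy of the 1,3-dioxolan-2-yl member, -64.9 kcal/mol as that of the methoxymethyl member; the two differ by 3.0 kcal/mol, with the 1,3-dioxolan-2-yl member the lower.

The reaction energies in a conductor-like polarizable continuum model of acetonitrile are -66.1 kcal/mol (the 1,3-dioxolan-2-yl member) and -62.6 kcal/mol (the methoxymethyl member): a difference of 3.5 kcal/mol, and the 1,3-dioxolan-2-yl member lies lower.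

The difference, the methoxymethyl member's reaction energy less the 1,3-dioxolan-2-yl member's, is itself a reaction energy: that of a formal exchange, the methoxymethyl member's reaction run forwards and the 1,3-dioxolan-2-yl member's run backwards.

Between the gas phase and the conductor-like model of acetonitrile the shifts in reaction energy are +1.8 kcal/mol for the 1,3-dioxolan-2-yl member, +2.3 kcal/mol for the methoxymethyl member; the difference was +3.0 kcal/mol and becomes +3.5 kcal/mol: a change of 0.5 kcal/mol.

For 38 pairs from 30 reactions of the class, one reaction energy shifts by 2.3 kcal/mol and a pair's difference by 0.4 kcal/mol (median sizes); in eight pairs out of ten the difference changes by 1.4 kcal/mol at most; a lower member can be named in the gas phase in 27 pairs: in the conductor-like model of acetonitrile the same member is lower in 23, the other in none, and the call is too close in 4; this pair is part of that count.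

Given a further pair from this class, carry the difference in the gas phase over unchanged; eight times out of ten the difference in the conductor-like model of acetonitrile lies within 1.4 kcal/mol of that; the lower member stays the lower in 23 of 27 pairs that can be ranked; one reaction energy alone shifts by 2.3 kcal/mol in the median, at least double the 0.4 kcal/mol of a difference; the accuracy of the continuum model is not what these counts test.

The rule, applied to this pair, misses by 0.5 kcal/mol, within the 1.4 kcal/mol allowed; the 1,3-dioxolan-2-yl member stays the lower member, in the gas phase and in the conductor-like model of acetonitrile.

How often such an estimate holds was counted on some computed cases of the class; for further cases it may hold less often.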